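Student: How high is the barrier of this step, and how far does the number differ from level to level?

Tutor: Start with the groups, in the step as drawn: `COC(=O)[C:10]1=[CH:7]CCCC1=O.C[C:2](=[O:3])[O:8][OH:6]>>COC(=O)[C@@:10]12C(=O)CCC[C@@H:7]1[O:6]2.C[C:2]([OH:3])=[O:8]`. The left-hand molecule has a six-membered ring. Its double bond joins C10 and C7. C10 carries the ester group and stands next to the ring carbonyl group, while C7 carries one hydrogen and stands next to a ring methylene. In the other molecule, O6 carries H6 and is bound to O8, and O8 sits on C2, which also carries O3 as its carbonyl oxygen.

Now read across the arrow. Three bonds form: C10-O6, C7-O6 and H6-O3. Two break: O6-H6 and O6-O8. C10-C7 drops to a single bond, C2-O3 drops to a single bond, and O8-C2 rises to a double bond.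

The step drawn here, read from left to right, is an epoxidation of an alkene by a peracid (the Prilezhaev reaction).

The saddle point and the minima on both sides were optimised at B3LYP-D3(BJ)/def2-SVP, and each other level is a single point on those geometries. How high does the saddle point stand at each level? And what does each level give for the whole reaction?

Take the convention first: unless something else is named, an energy here is an electronic energy at B3LYP-D3(BJ)/def2-SVP in the gas phase and a barrier is counted from the separated molecules. On that footing the step has a barrier that comes to 14.1 kcal/mol in electronic energy above the separated molecules at B3LYP-D3(BJ)/def2-SVP in the gas phase. Keep the functional's name and change the basis set, and the step has a barrier that comes to 17.5 kcal/mol in electronic energy above the separated molecules at B3LYP-D3(BJ)/def2-TZVP//B3LYP-D3(BJ)/def2-SVP in the gas phase. Change both the functional and the basis set, and the calculation yields a barrier that comes to 29.0 kcal/mol in electronic energy above the separated molecules at M06-2X/6-31G(d)//B3LYP-D3(BJ)/def2-SVP in the gas phase.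

Now the two ends of the reaction. The optimisation level yields a -43.4 kcal/mol reaction energy in electronic energy between the separate, relaxed molecules of the two sides at B3LYP-D3(BJ)/def2-SVP in the gas phase. The single point with the other basis set yields a -40.4 kcal/mol reaction energy in electronic energy between the separate, relaxed molecules of the two sides at B3LYP-D3(BJ)/def2-TZVP//B3LYP-D3(BJ)/def2-SVP in the gas phase. The single point with the other functional yields a -49.1 kcal/mol reaction energy in electronic energy between the separate, relaxed molecules of the two sides at M06-2X/6-31G(d)//B3LYP-D3(BJ)/def2-SVP in the gas phase.

Back to your second question: how far apart do the barriers stand, level by level? Take the levels in the same order. From B3LYP-D3(BJ)/def2-SVP to B3LYP-D3(BJ)/def2-TZVP//B3LYP-D3(BJ)/def2-SVP the barrier, counted from the separated molecules, rises by 3.4 kcal/mol; both barriers are in electronic energy in the gas phase. From B3LYP-D3(BJ)/def2-SVP to M06-2X/6-31G(d)//B3LYP-D3(BJ)/def2-SVP the barrier, counted from the separated molecules, rises by 14.9 kcal/mol; both barriers are in electronic energy in the gas phase.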